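Which groups sit on or next to the reacting atoms in `O=C[C:4]([CH:3]=[CH2:2])=[N+:1]=[N-:8]>>O=C[C:4]1=[CH:3][CH2:2][N:8]=[N:1]1`? The step drawn here, read from left to right, is a 1,5-electrocyclisation of a vinyldiazo compound to a 3H-pyrazole.

C4 of the reactant carries three groups: a formyl group, the vinyl group made up of C3 and C2, and the diazo group, with N1 bound to C4 and N8 at its end. N1 bears the formal positive charge and N8 the formal negative charge. The terminal carbon C2 bears two hydrogens.

Which bonds change? C2-N8 forms. C2-C3 drops to a single bond, and C3-C4 rises to a double bond. C4 is drawn double to N1 in the reactant and single to N1 in the product.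

What is new in the product? The new bond closes a five-membered ring, in which C2 is a methylene group between C3 and N8.

Electronic energies in the gas phase, barriers from the reactant at its lowest located minimum; both levels on geometries from B3LYP-D3(BJ)/def2-SVP.

From B3LYP-D3(BJ)/def2-SVP to B3LYP-D3(BJ)/def2-TZVP this step's barrier goes from 29.0 kcal/mol to 28.9 kcal/mol: by -0.1 kcal/mol. Its class, 65 steps computed alike, has a median of +0.1 kcal/mol for that change, with eight of ten from -0.6 kcal/mol to +0.3 kcal/mol: this step lies inside that span. The class's median move is small, +0.1 kcal/mol, so it is the allowance that counts; for a next step of this class computed alike, add the class's median to its barrier at B3LYP-D3(BJ)/def2-SVP and allow 0.7 kcal/mol either way for the barrier at B3LYP-D3(BJ)/def2-TZVP: it held in eight of ten or more of these steps. This step's own barriers, 29.0 kcal/mol at B3LYP-D3(BJ)/def2-SVP and 28.9 kcal/mol at B3LYP-D3(BJ)/def2-TZVP, differ by 0.1 kcal/mol; adding the median gives 29.1 kcal/mol and leaves 0.2 kcal/mol: within the allowance; here the barrier at B3LYP-D3(BJ)/def2-SVP taken as it is lies nearer than the sum. The 65 steps counted include this step.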